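The groups on the reacting atoms can be read straight off the drawing: `C[S@:6](=O)[O:8][CH2:3][C:9](c1ccccc1F)=[CH2:1]>>C[S:6](=O)([CH2:1][C:9](c1ccccc1F)=[CH2:3])=[O:8]`. As drawn, from left to right, this step is a [2,3] rearrangement of an allyl sulfinate to an allyl sulfone. In the reactant, S6 carries a methyl group, a double-bonded oxygen and O8, and it is drawn with a defined configuration. O8 links S6 to the methylene carbon C3. C3 is bonded to C9, which bears an ortho-fluorophenyl ring and is joined to the terminal methylene carbon C1 by a double bond. The C3-O8 bond breaks, and C1-S6 forms as a new bond. C1-C9 drops to a single bond, C9-C3 rises to a double bond, and O8-S6 rises to a double bond. S6, O8, C3, C9 and C1 are the reacting atoms, and at the saddle point they form a ring of five atoms. In the product, S6 is a sulfone sulfur bearing the methyl group, two double-bonded oxygens and C1, and C3 is the new terminal methylene. On geometries from B3LYP-D3(BJ)/def2-SVP throughout: electronic energies in the gas phase, with barriers from the reactant at its lowest located minimum. Between B3LYP-D3(BJ)/def2-SVP and ωB97M-V/def2-TZVP this step's barrier moves by -0.3 kcal/mol: from 35.4 kcal/mol to 35.1 kcal/mol. That move has a median of +0.7 kcal/mol in its class (98 steps computed alike) and runs from -0.7 kcal/mol to +1.6 kcal/mol in eight of ten: this step lies inside that span. The median move of the class, +0.7 kcal/mol, falls short of the allowance in size, so the allowance weighs more; the ωB97M-V/def2-TZVP barrier of a next step computed alike is estimated from its B3LYP-D3(BJ)/def2-SVP barrier by adding the class's median, and 1.4 kcal/mol is the allowance: in the class itself that held for eight of ten or more of the steps. Left as they are, this step's two barriers are 0.3 kcal/mol apart; with the median added the sum reads 36.1 kcal/mol and misses by 1.0 kcal/mol: within the allowance; on this step the median added makes the miss larger, not smaller. This step is itself among the 98 steps counted.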